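The drawn reaction, `COC(OC)[C:10](=[C:7]=[O:1])[C:9](C)=[O:8].C[C:3]#[CH:4]>>COC(OC)[c:10]1[c:7](=[O:1])[c:3](C)[cH:4][o:8][c:9]1C`, places a methyl group on C3 and on C9, a hydrogen on C4, and a dimethoxymethyl group on C10, the carbon next to the ketene carbon C7. As drawn, from left to right, this step is a [4+2] cycloaddition of an alpha-oxoketene with an alkyne to a 4H-pyran-4-one. One reactant is the ketene, in which C10 is doubly bonded to C7 and C7 to O1; C9 is the carbonyl carbon of the acetyl group on C10, with O8 as its oxygen. The other reactant is propyne, whose triple bond joins the internal carbon C3 to the terminal carbon C4. The product is one molecule with a six-membered ring of five carbons and one oxygen. Its ring oxygen is O8, flanked by C4 and C9, and its carbonyl carbon is C7, bearing O1. Two bonds form: O8-C4 joins the acetyl oxygen to the terminal alkyne carbon, and C7-C3 joins the ketene carbon to the internal alkyne carbon. No bond between the labelled atoms breaks outright. C4-C3 drops from a triple to a double bond, C10-C7 and O8-C9 each drop to a single bond, and C9-C10 rises to a double bond. Electronic energies in the gas phase are used throughout; both levels are run on one set of geometries, from B3LYP-D3(BJ)/def2-SVP; by reaction energy is meant the difference between the separate, relaxed molecules of the two sides. This step's reaction energy is -57.3 kcal/mol at B3LYP/def2-SVP and -64.0 kcal/mol at B3LYP-D3(BJ)/def2-SVP: a shift of -6.7 kcal/mol. For this class (277 counted steps), the median shift is -6.0 kcal/mol and eight of ten fall between -7.2 kcal/mol and -4.8 kcal/mol; among those counted, this step lies inside that span. On a further step of the class, take 6.0 kcal/mol off its reaction energy at B3LYP/def2-SVP to estimate the one at B3LYP-D3(BJ)/def2-SVP, give or take 1.2 kcal/mol, as far as that span reaches from the median; the margin tells how well the one level can stand in for the other in this class, not how accurate either is. Worked on this step, -57.3 kcal/mol less 6.0 kcal/mol makes -63.3 kcal/mol, where B3LYP-D3(BJ)/def2-SVP gives -64.0 kcal/mol, 0.7 kcal/mol away, inside the margin.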